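Bonds to keep track of in `C[C:9]1=[CH:2][CH2:4][CH:11]=[C:7](c2cccc(C#N)c2)[CH2:10]1>>C[c:9]1[cH:2][cH:4][cH:11][c:7](-c2cccc(C#N)c2)[cH:10]1.[H][H]`: H4-H10 forms, H4-C4 breaks and C10-H10 breaks. The step drawn here, read from left to right, is a loss of dihydrogen from a cyclohexa-1,4-diene to an arene.

Start with the ring of the diene `C[C:9]1=[CH:2][CH2:4][CH:11]=[C:7](c2cccc(C#N)c2)[CH2:10]1`: six carbons, in the order C9, C2, C4, C11, C7, C10. C2-C9 and C7-C11 are its two drawn double bonds. C4 and C10 are its two methylene carbons, three ring bonds apart by either route around the ring. C4 carries H4 and one unnamed hydrogen, and its ring neighbours are C2 and C11, each with a single hydrogen. C10 carries H10 and one unnamed hydrogen, and its ring neighbours are C9 and C7. So the two hydrogens of the new molecule come from two different carbons, one from each methylene.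

Substituents, for my own later reference: C9 bears the methyl group. C7 bears the aryl group, a phenyl ring with a cyano group meta to the bond that joins it to C7. Neither the methyl group nor anything in the aryl group stands among the bonds that change.

Now the ring bonds. C4-C2, C4-C11, C9-C10 and C10-C7, drawn single in the diene, gain double-bond character. C2-C9 and C7-C11 drop in order, from drawn double bonds to ring bonds of the arene.

What is new in the product `C[c:9]1[cH:2][cH:4][cH:11][c:7](-c2cccc(C#N)c2)[cH:10]1` is the six-membered arene ring, where C4 and C10 each bear one hydrogen and the methyl and aryl groups stand meta to each other across C10. Beside it stands free dihydrogen, `[H][H]`, made of H4 and H10.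

B3LYP-D3(BJ)/def2-SVP for energies, geometries and harmonic frequencies alike, an ideal gas at 298.15 K and 1 atm; in this class one molecule passes through the saddle point, and barriers count from the reactant at its lowest located minimum. The Gibbs free energy of activation is the electronic barrier plus the changes in zero-point energy and thermal enthalpy, plus the entropy term, which is minus the temperature times the change in entropy. 46.5 kcal/mol in electronic energy, 42.4 kcal/mol in free energy: a correction of -4.1 kcal/mol. Four in five of 74 counted reactions of the class show a correction from -4.3 kcal/mol to -3.5 kcal/mol, median -4.0 kcal/mol; here it lies inside that range. What to try on a further reaction of the class: take off 4.0 kcal/mol, allow a margin of 0.5 kcal/mol; at least four cases in five stayed inside that. Here: 42.5 kcal/mol with the median correction, 42.4 kcal/mol by the calculation: 0.1 kcal/mol apart, inside the margin.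

How often such an estimate holds was counted on some computed cases of the class; for further cases it may hold less often.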